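What has to be made and broken in `N#Cc1cccc([N:2]=[N+:1]=[N-:5])c1.N#C[C:8](C#N)=[CH2:4]>>N#Cc1cccc([N:2]2[N:1]=[N:5][CH2:4][C:8]2(C#N)C#N)c1`? Two bonds form, N2-C8 and N5-C4. C8-C4 drops to a single bond, and N2-N1 drops to a single bond as well. Read off the drawing, the product holds a five-membered ring of N2, N1, N5, C4 and C8, with both cyano groups on C8 and the cyanophenyl ring on N2. As drawn, from left to right, this step is a 1,3-dipolar cycloaddition of an azide to an alkene.

The drawing gives no energy, so what has to be known comes from the calculation. At the saddle point the reacting atoms form a ring of five atoms. That saddle point and the minima on both sides come from an optimisation at B3LYP-D3(BJ)/def2-SVP, and every other level here is a single point on those geometries. Two things remain open. How high is the barrier at the level that found the structures? And how far does the number differ at each of the other levels?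

Before any energy, the terms have to be fixed: unless something else is named, barriers are counted from the separated molecules and given in electronic energy, in the gas phase, at B3LYP-D3(BJ)/def2-SVP. The optimising level itself gives an 11.7 kcal/mol barrier above the separated molecules, in electronic energy at B3LYP-D3(BJ)/def2-SVP in the gas phase. For the whole step it gives a reaction energy of -15.8 kcal/mol between the separate, relaxed molecules of the two sides, in electronic energy at B3LYP-D3(BJ)/def2-SVP in the gas phase.

Now for the same question at a second functional, starting with its smaller basis set. On those geometries the calculation yields a 15.9 kcal/mol barrier above the separated molecules, in electronic energy at M06-2X/6-31G(d)//B3LYP-D3(BJ)/def2-SVP in the gas phase. In electronic energy in the gas phase, the change from B3LYP-D3(BJ)/def2-SVP to M06-2X/6-31G(d)//B3LYP-D3(BJ)/def2-SVP raises the barrier, counted from the separated molecules, by 4.2 kcal/mol. For the whole step it comes to a reaction energy of -22.4 kcal/mol between the separate, relaxed molecules of the two sides, in electronic energy at M06-2X/6-31G(d)//B3LYP-D3(BJ)/def2-SVP in the gas phase.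

What happens with that functional kept and the basis set exchanged? The calculation arrives at a 20.9 kcal/mol barrier above the separated molecules, in electronic energy at M06-2X/def2-TZVP//B3LYP-D3(BJ)/def2-SVP in the gas phase. In electronic energy in the gas phase, the change from B3LYP-D3(BJ)/def2-SVP to M06-2X/def2-TZVP//B3LYP-D3(BJ)/def2-SVP raises the barrier, counted from the separated molecules, by 9.2 kcal/mol. The two sides of the reaction then stand apart by a reaction energy of -15.8 kcal/mol between the separate, relaxed molecules of the two sides, in electronic energy at M06-2X/def2-TZVP//B3LYP-D3(BJ)/def2-SVP in the gas phase.

One level is still untested, with a third functional and a basis set of its own. What does it say? On the same geometries it delivers a 17.4 kcal/mol barrier above the separated molecules, in electronic energy at ωB97X-D/6-311+G(d,p)//B3LYP-D3(BJ)/def2-SVP in the gas phase. For the whole step there is a reaction energy of -19.2 kcal/mol between the separate, relaxed molecules of the two sides, in electronic energy at ωB97X-D/6-311+G(d,p)//B3LYP-D3(BJ)/def2-SVP in the gas phase. In electronic energy in the gas phase, the change from B3LYP-D3(BJ)/def2-SVP to ωB97X-D/6-311+G(d,p)//B3LYP-D3(BJ)/def2-SVP raises the barrier, counted from the separated molecules, by 5.7 kcal/mol.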